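Exam question: for the reaction `C(O)(=O)c1cnc([nH:1][c:2]1=[O:3])-c1cc(C#N)c(OCc2ccccc2)cc1.C[OH:9]>>O(c1c(cc(-c2[n:1][c:2]([OH:3])c(cn2)C(=O)O)cc1)C#N)Cc1ccccc1.C[OH:9]`, name the bonds that change, describe the transition state and give the energy of the step.

What does it cost to take H1 off N1 and put H9 on O3 with one molecule of methanol between them? Read the structures first. The substrate holds a six-membered ring with two ring nitrogens. In the reactant, N1 carries H1, and its ring neighbour C2 carries O3 as a carbonyl oxygen. On its other side C2 is bonded to the ring carbon that bears the carboxylic acid group, and N1 is bonded to the ring carbon that bears the benzene ring with the cyano group and the benzyloxy group. In the methanol, O9 carries H9 and the methyl group. In the product, O3 carries the former H9, N1 carries no hydrogen, and the methanol has the former H1 on O9.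

The drawing shows a proton shift from a nitrogen to the oxygen of the carbonyl group beside it, with methanol carrying the proton.

O3-H9 and H1-O9 form, N1-H1 and H9-O9 break, and C2-O3 becomes single. Is H1 nearer to N1 or to O9 at the saddle, and is H9 nearer to O9 or to O3? The reactant side supplies the yardstick, with N1-H1 of length 1.02 Å at the reactant end of the path and H9-O9 measuring 0.98 Å in the path's first minimum. The saddle point shows lengths of 1.25 Å for O3-H9 and 1.22 Å for H1-O9 and 1.28 Å for N1-H1 and 1.18 Å for H9-O9. The product side has an O3-H9 separation of 0.99 Å at the path's product end and H1-O9 measuring 0.97 Å at the end of the path.

Here, GFN2-xTB supplied the bond orders, of Wiberg's kind. What bond orders do the same atom pairs show at the transition state, and what is the bond order of the carbonyl link C2-O3? The forming side has O3-H9 with a bond order of 0.37 in the transition structure and H1-O9 with a bond order of 0.44. The breaking side has N1-H1 with a bond order of 0.42 and H9-O9 with a bond order of 0.46. The carbonyl link stands at C2-O3 with a bond order of 1.41.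

Two energy questions remain: what is the barrier, and where does the step finish?

Gas-phase electronic energy is meant, counted from the complex of both partners. The neural network potential OrbMol v2 gave both geometries and energies. The potential aims to copy ωB97M-V/def2-TZVPD. A small network taught on like steps at the potential's target DFT level adjusted the electronic energies and left the geometries unchanged.

For this exchange of protons, the calculation returns a barrier that comes to 14.0 kcal/mol. For the products, the computed answer is an energy change of 1.2 kcal/mol from the first minimum to the last, where the products remain together as one complex. The barrier is counted from a single arrangement and conformer of the partners, and a lower one is not ruled out. Electronic energies include no zero-point energy, while a hydrogen moves in this step.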